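The forecaster could see the drawn structures, the bonds that change, the method and the medium; it could see no energy, no distance and no bond order. The reactant `OCC#C[C@H]1CN1` carries a hydroxymethyl group on one end of an alkyne and an aziridine ring on the other. In the labelled form `N1[C@@H]([C:3]#[C:6][CH2:9][OH:7])[CH2:8]1`, C9 bears the hydroxyl oxygen O7, the triple bond joins C6 and C3, and C8 is the methylene carbon of the aziridine, which holds H8. The products are `[CH2:9]=[C:6]=[C:3]1[C@H:8]2N[C@@H]12` and water. The drawn structures show which atoms must join and which must part. C3-C8 forms and closes a second three-membered ring onto the aziridine. O7-H8 forms, C8-H8 breaks and O7-C9 breaks, so the oxygen leaves as water. C8, H8, O7, C9, C6 and C3 make up a ring of six reacting atoms.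

From these structures the forecaster reasoned toward a costly step. It reasoned that the hydrogen would have to be pulled from a saturated ring carbon. The forecaster judged that such a bond to hydrogen should be strong and that the hydroxyl oxygen should be a poor base. The forecaster pictured the bicyclic product with its exocyclic allene as very high in energy. It expected the reaction energy to be strongly positive. The forecaster argued that a gas-phase medium would give no help to the developing separation of charge. It also thought that the short tether would force the linear alkyne to bend toward C8 with poor alignment. The barrier was therefore expected to exceed ordinary pericyclic values. Since the products should lie high, the forecaster concluded that the transition state would be late. The hydrogen was expected to be largely transferred, and the new carbon-carbon bond was expected to be fairly advanced. The forecaster guessed a correspondingly close C3-C8 contact and a stretched C8-H8 bond.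

The geometry of the saddle point comes next. The calculation gives 2.10 Å for C3-C8 and 1.11 Å for O7-H8 and 1.62 Å for C8-H8 and 2.04 Å for O7-C9 at the transition state. For reference, the breaking bonds start from C8-H8 measuring 1.10 Å at the reactant end of the path and O7-C9 measuring 1.41 Å, and the new bonds end at C3-C8 measuring 1.47 Å at the product end of the path and O7-H8 measuring 0.97 Å. How far has each bond travelled? A convention is needed here: the charges are IAO charges and the bond orders are of Wiberg's kind, in the IAO basis, at B3LYP-D3(BJ)/def2-SVP. By this count C8-H8 stands at 65% of its change in bond order at the transition state, and O7-H8 stands at 64% of its change in bond order. For the ring closure, C3-C8 stands at 27% of its change in bond order. As for the transfer of the hydrogen and the ring closure, along the path C8-H8 changes before C3-C8, and along the path C8-H8 and O7-H8 change together. Over the whole array, the four forming and breaking bonds have made 55% of their change in bond order on average at the transition state. The calculation also finds that the path runs in one stage, with a synchronicity of 0.83 at the transition state. The charges at the site of hydrogen transfer go from -0.15 e on C8 at the reactant end of the path and 0.13 e on H8 to -0.28 e on C8 at the transition state and 0.28 e on H8.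

Now the energies can be asked for: energies are given in electronic energy at M06-2X/def2-TZVP//B3LYP-D3(BJ)/def2-SVP in the gas phase, unless something else is named, and a barrier is counted from the minimum at the reactant end of the path. The calculation gives a barrier of 93.3 kcal/mol in electronic energy above the minimum at the reactant end of the path at M06-2X/def2-TZVP//B3LYP-D3(BJ)/def2-SVP in the gas phase. The two ends of the path are separated by a reaction energy of 38.5 kcal/mol in electronic energy between the minima at the two ends of the path at M06-2X/def2-TZVP//B3LYP-D3(BJ)/def2-SVP in the gas phase.

The guesses can now be taken one by one. On the height of the step, the blind forecast of 70.0 kcal/mol for the barrier in electronic energy above the minimum at the reactant end of the path at M06-2X/def2-TZVP//B3LYP-D3(BJ)/def2-SVP in the gas phase came out 23.3 kcal/mol too low. On the place of the saddle point along the path, the blind forecast that the transition state would be late does not hold: the transition state is central. On the closing carbon-carbon contact, the blind forecast of 1.90 Å for C3-C8 at the transition state came out 0.20 Å too short. On the bond to the migrating hydrogen, the forecast of 1.40 Å for C8-H8 came out 0.22 Å too short.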